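`CN(C)[C:1]([O:8][C@@H:3](C#N)[CH:9]=[CH2:5])=[CH2:7]`

Let us put the bonds on the board. C7-C5 forms and O8-C3 breaks, and these two changes turn `CN(C)[C:1]([O:8][C@@H:3](C#N)[CH:9]=[CH2:5])=[CH2:7]` into `CN(C)[C:1](=[O:8])[CH2:7][CH2:5]/[CH:9]=[CH:3]\C#N`. Around them, C1-O8 rises to a double bond and C3-C9 rises to a double bond, while C7-C1 drops to a single bond and C9-C5 drops to a single bond. The six reacting atoms C1, O8, C3, C9, C5 and C7 close a ring of six atoms at the transition state, and the calculation finds it as a boat. The dimethylamino group stands on C1 and the cyano group on C3.

How high is this saddle point? And when we say "the barrier", which number do we mean?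

We fix a convention: the level is ωB97M-V/def2-TZVP//B3LYP-D3(BJ)/def2-SVP in the gas phase and the energies are given in electronic energy, unless something else is named; a barrier is counted from the reactant at its lowest located minimum. On that footing we write down a barrier of 25.0 kcal/mol in electronic energy above the reactant at its lowest located minimum at ωB97M-V/def2-TZVP//B3LYP-D3(BJ)/def2-SVP in the gas phase.

Now we walk through the kinds of energy. With the vibrational ground level included, the computed value is a barrier of 23.9 kcal/mol in electronic energy with zero-point energy above the reactant at its lowest located minimum at ωB97M-V/def2-TZVP//B3LYP-D3(BJ)/def2-SVP in the gas phase. The enthalpy of activation is the difference in enthalpy between the saddle point and the reactant, with thermal contributions added to the electronic and zero-point parts. For our step, going from electronic energy to enthalpy at B3LYP-D3(BJ)/def2-SVP in the gas phase lowers the barrier, counted from the reactant at its lowest located minimum, by 1.5 kcal/mol. Next on the board is a barrier of 24.9 kcal/mol in free energy (harmonic, 1 atm) above the reactant at its lowest located minimum at ωB97M-V/def2-TZVP//B3LYP-D3(BJ)/def2-SVP in the gas phase. For the low modes we note that going from electronic energy to free energy (low modes after Grimme, 1 atm) at B3LYP-D3(BJ)/def2-SVP in the gas phase moves the barrier, counted from the reactant at its lowest located minimum, by 0.5 kcal/mol, which counts as about the same.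

What do other levels say for the same geometries? Here, keeping the structures of the saddle point and of the minima on both sides as B3LYP-D3(BJ)/def2-SVP gave them, the barrier in electronic energy above the reactant at its lowest located minimum in the gas phase is 17.4 kcal/mol at B3LYP-D3(BJ)/def2-SVP, 20.1 kcal/mol at PBE0-D3(BJ)/def2-SVP, 20.1 kcal/mol at PBE0-D3(BJ)/def2-TZVP, 24.1 kcal/mol at ωB97X-D/def2-TZVP and 25.0 kcal/mol at ωB97M-V/def2-TZVP. Against the geometry's own level, in electronic energy in the gas phase, the change from B3LYP-D3(BJ)/def2-SVP to PBE0-D3(BJ)/def2-SVP//B3LYP-D3(BJ)/def2-SVP raises the barrier, counted from the reactant at its lowest located minimum, by 2.7 kcal/mol. Likewise, in electronic energy in the gas phase, the change from B3LYP-D3(BJ)/def2-SVP to ωB97X-D/def2-TZVP//B3LYP-D3(BJ)/def2-SVP raises the barrier, counted from the reactant at its lowest located minimum, by 6.7 kcal/mol.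

We return to the kinds of energy for the last entry, with the standard state changed as well, and the calculation leaves us with a barrier of 24.5 kcal/mol in free energy (low modes after Grimme, 1 M) above the reactant at its lowest located minimum at ωB97M-V/def2-TZVP//B3LYP-D3(BJ)/def2-SVP in the gas phase.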